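`COc1ccc([C:4]2=[CH:6][C:2](=O)[C@@H:5]2OC)cc1>>COc1ccc(/[C:4]([CH:6]=[C:2]=O)=[CH:5]/OC)cc1`

`CO[C@@H:5]1[C:2](=O)[CH:6]=[C:4]1O[Si](C)(C)C>>CO/[CH:5]=[C:4](/O[Si](C)(C)C)[CH:6]=[C:2]=O`

The two reactions drawn here belong to one class: read from left to right, each is an electrocyclic ring opening of a cyclobutenone to a vinylketene.

One group separates these two starting materials: the substituent on C4. The 4-methoxyphenyl member has a benzene ring there, joined to C4 through a ring carbon and carrying a methoxy group at the para position. The trimethylsiloxy member has an oxygen there, joined to C4 and bearing a silicon with three methyl groups. The rest of the two molecules is identical.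

Each reactant is a cyclobutenone: a four-membered carbon ring holding a ketone and one double bond. Going round the ring, C2 is the ketone carbon, C6 carries one hydrogen and is double-bonded to C4, and C5 is the saturated stereocentre, bonded to both C4 and C2, with a methoxy group and one hydrogen on it.

In both reactions one bond breaks, C2-C5, and the ring opens. No new bond forms between atoms that were apart. C4-C5 rises to a double bond, C6-C4 drops to a single bond, and C2-C6 rises to a double bond. The changed group stands on C4, which is not an end of the breaking bond but sits next to C5, one of its ends.

Each product is an open chain. C2 is now the central ketene carbon, double-bonded to its oxygen and to C6. C5 keeps the methoxy group, and the varied group stays on C4.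

Every barrier below is an electronic energy in the gas phase; no lower barrier is named where the two lie within 1.0 kcal/mol; the geometries come from B3LYP-D3(BJ)/def2-SVP for both levels; the two barriers have the same kind of zero: the reactant at its lowest located minimum.

At B3LYP-D3(BJ)/def2-SVP the barrier is 33.5 kcal/mol for the 4-methoxyphenyl member and 35.2 kcal/mol for the trimethylsiloxy member; between the two lies a gap of 1.7 kcal/mol, the 4-methoxyphenyl member being the lower.

For the 4-methoxyphenyl member the barrier at ωB97M-V/def2-TZVP is 37.6 kcal/mol, for the trimethylsiloxy member it is 38.7 kcal/mol; the 4-methoxyphenyl member's is the lower by 1.1 kcal/mol.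

The 4-methoxyphenyl member's barrier moves by +4.1 kcal/mol from B3LYP-D3(BJ)/def2-SVP to ωB97M-V/def2-TZVP, the trimethylsiloxy member's by +3.5 kcal/mol; taken as the trimethylsiloxy member's barrier less the 4-methoxyphenyl member's, the gap is +1.7 kcal/mol at B3LYP-D3(BJ)/def2-SVP and +1.1 kcal/mol at ωB97M-V/def2-TZVP, a move of 0.6 kcal/mol.

For the 350 pairs counted in this class, which 307 reactions make up, a gap moves by 0.5 kcal/mol in the median where a barrier moves by 3.1 kcal/mol (sizes alone), and by 0.9 kcal/mol or less in eight pairs of ten; among the 237 pairs with a called gap at B3LYP-D3(BJ)/def2-SVP the order is the same at ωB97M-V/def2-TZVP for 192, the other way round for none and too close to call for 45; this pair is among those counted.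

For a further pair of this class, carry the gap over from B3LYP-D3(BJ)/def2-SVP to ωB97M-V/def2-TZVP unchanged and allow 0.9 kcal/mol, which covers eight cases of ten; against a gap's 0.5 kcal/mol, a barrier's own median move is 3.1 kcal/mol: twice as much or more; none of these numbers says how accurate either level is.

With 0.6 kcal/mol, the move of this pair's gap lies within the allowance of 0.9 kcal/mol; the order of the two holds, with the 4-methoxyphenyl member the lower at B3LYP-D3(BJ)/def2-SVP as at ωB97M-V/def2-TZVP.

How often such an estimate holds was counted on some computed cases of the class; for further cases it may hold less often.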